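On seeing the two structures, the forecaster reasoned that the first thing to settle was which atoms would have to move. The reaction as drawn is `CC(=O)OC[C@H:8]([C:3]#[CH:6])[O:1][S:5]C>>CC(=O)OC[CH:8]=[C:3]=[CH:6][S@@:5](C)=[O:1]`. The step drawn here, read from left to right, is a [2,3]-sigmatropic rearrangement of a propargylic sulfenate to an allenyl sulfoxide.

What can be read off the drawing alone? On the left, O1 is bonded to both C8 and S5, and S5 carries a methyl group. C8 carries the acetoxymethyl group and the alkyne carbon C3, which is triply bonded to the terminal carbon C6. On the right, S5 is bonded to C6, to its methyl group and to O1, while C8, C3 and C6 make up the allene chain. The drawing demands that C8-O1 breaks and that C6-S5 forms. O1-S5 rises to a double bond, C3-C8 rises to a double bond, and C6-C3 goes from triple to double. The reacting atoms O1, C8, C3, C6 and S5 form a ring of five atoms at the transition state.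

What would a reader of structures alone make of that? The forecaster reasoned that the sulfur-oxygen bond on the right would be strong and highly polarized. It reasoned that this bond would be the main driving force. The forecaster concluded that the step should be strongly exergonic, and it reasoned that the transition state should therefore be early. The breaking bond should be stretched there but far from broken, and the new carbon-sulfur contact should be still long. The forecaster judged that the methyl group and the acetoxymethyl group should do little to the geometry. It guessed a free-energy barrier, a distance for C6-S5 and a distance for C8-O1.

A sceptic wants the path itself before any height. Does one saddle point link the two ends? The transition state carries a single imaginary frequency of 308i cm-1. The path runs in one stage.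

Heights need a stated setting. The setting, unless another is named: free energy (harmonic, 1 M), ωB97M-V/def2-TZVP//B3LYP-D3(BJ)/def2-SVP, the gas phase, with a barrier measured from the minimum at the reactant end of the path. How high, then, is the climb? The calculation arrives at a barrier of 20.1 kcal/mol at ωB97M-V/def2-TZVP//B3LYP-D3(BJ)/def2-SVP in the gas phase, in free energy (harmonic, 1 M), above the minimum at the reactant end of the path. The blind forecast of 19.0 kcal/mol for the barrier in free energy (harmonic, 1 M) above the minimum at the reactant end of the path at ωB97M-V/def2-TZVP//B3LYP-D3(BJ)/def2-SVP in the gas phase came out 1.1 kcal/mol too low, which counts as a hit. And where does the path end? It closes with a -6.1 kcal/mol reaction energy at ωB97M-V/def2-TZVP//B3LYP-D3(BJ)/def2-SVP in the gas phase, in free energy (harmonic, 1 M), between the minima at the two ends of the path.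

A height says nothing about the geometry at the top of the climb. What has to be known next is how long the two changing bonds are there. Take the bond that has to break. It begins with a C8-O1 distance of 1.43 Å at the reactant end of the path. The optimised structure of the transition state then shows a C8-O1 distance of 1.89 Å at the transition state. The forecast of 1.95 Å for C8-O1 came out 0.06 Å too long, which counts as a hit.

The new bond needs a yardstick too. The finished molecule comes with a C6-S5 distance of 1.84 Å at the product end of the path. Back at the saddle point stands a C6-S5 distance of 2.35 Å at the transition state. The forecast of 2.40 Å for C6-S5 came out 0.05 Å too long, which counts as a hit.

Distances leave one question open, and a second measure is needed for it. By bond order is meant the Wiberg bond order in the IAO basis, by charge the IAO charge, at B3LYP-D3(BJ)/def2-SVP. What do the bonds of the ring show at the saddle point? The two drawn changes stand at a C6-S5 bond order of 0.37 at the transition state and a C8-O1 bond order of 0.47. Along the ring, the calculation also has a C3-C8 bond order of 1.36, an O1-S5 bond order of 1.12 and a C6-C3 bond order of 2.41.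

Does charge shift between sulfur and oxygen on the way? The start of the path has 0.34 e on S5 at the reactant end of the path and -0.50 e on O1. The saddle point has 0.67 e on S5 at the transition state and -0.66 e on O1.

How far have the two drawn bonds come on the scale from one end to the other? C6-S5 has covered 45% of the way to its product bond order. C8-O1 has covered 51% of the way to its product bond order. On average the two forming and breaking bonds stand at 48% of their change in bond order. Where, then, does the saddle point stand on the path? The blind forecast that the transition state would be early does not hold: this is a central transition state.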